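In `c1ccc([CH:9]=[N+:4]=[N-:1])cc1` the terminal carbon C9 carries a phenyl group and one hydrogen and is joined to N4, and N4 is joined to the bare terminal nitrogen N1. In `COC(OC)[C:7]#[CH:2]` the triple bond C7-C2 has a dimethoxymethyl group on C7 and a hydrogen on C2. Either end of the three-atom chain can meet either end of the triple bond, and this gives a fork. Two bonds form in each path, and the paths differ in which carbon of the triple bond meets which end of the chain. On the substituted carbon at carbon path, drawn as `c1ccc([CH:9]=[N+:4]=[N-:1])cc1.COC(OC)[C:7]#[CH:2]>>COC(OC)[C:7]1=[CH:2][N:1]=[N:4][C@@H:9]1c1ccccc1`, C9-C7 and N1-C2 form. On the substituted carbon at nitrogen path, drawn as `c1ccc([CH:9]=[N+:4]=[N-:1])cc1.COC(OC)[C:7]#[CH:2]>>COC(OC)[C:7]1=[CH:2][C@H:9](c2ccccc2)[N:4]=[N:1]1`, C9-C2 and N1-C7 form. In both, C9-N4 drops to a single bond, and C7-C2, drawn triple on the left, stands double in the ring. The products, `COC(OC)[C:7]1=[CH:2][N:1]=[N:4][C@@H:9]1c1ccccc1` and `COC(OC)[C:7]1=[CH:2][C@H:9](c2ccccc2)[N:4]=[N:1]1`, are both rings of five atoms with two neighbouring nitrogens. In the product of the substituted carbon at carbon path, the phenyl group and the dimethoxymethyl group stand on the neighbouring ring atoms C9 and C7. In the product of the other path, C2 lies between C9 and C7.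

From these structures the forecaster reasoned that the phenyl group and the dimethoxymethyl group would be forced against each other at a forming C9-C7 bond. It reasoned that this contact would raise the barrier of the substituted carbon at carbon path. The forecaster thought that the bare N1 could approach C7 without penalty. The forecaster argued that the dimethoxymethyl group would withdraw density by induction. C2 should then be the electron-poor end of the alkyne and the natural partner for C9, which the forecaster pictured as the nucleophilic end of the chain. The forecaster judged that both effects would point the same way. The forecaster expected that the substituted carbon at nitrogen path would have the lower barrier.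

Energies are given in electronic energy at ωB97M-V/def2-TZVP//B3LYP-D3(BJ)/def2-SVP in the gas phase and a barrier is counted from the separated molecules, unless something else is named. The blind forecast that the substituted carbon at nitrogen path would have the lower barrier does not hold: the barrier in electronic energy above the separated molecules at ωB97M-V/def2-TZVP//B3LYP-D3(BJ)/def2-SVP in the gas phase on the substituted carbon at nitrogen path, 14.3 kcal/mol, and that on the substituted carbon at carbon path, 14.3 kcal/mol, are about the same. Set side by side, the barrier in electronic energy above the separated molecules at ωB97M-V/def2-TZVP//B3LYP-D3(BJ)/def2-SVP in the gas phase of the substituted carbon at carbon path and that of the substituted carbon at nitrogen path lie 0.0 kcal/mol apart, which counts as about the same. The substituted carbon at carbon path and the substituted carbon at nitrogen path lie too close to name a winner.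

Each transition state has the reacting atoms in a ring of five atoms, made up of C9, N4, N1, C2 and C7. What do the two saddle points share, and how do they compare in their bonding? The bond orders are of Wiberg's kind, in the IAO basis and the charges are IAO charges, at B3LYP-D3(BJ)/def2-SVP. As for the position on the path, the transition state is early in both paths. Placed next to each other, the two paths are about the same in the mean share of their change in bond order that the two forming bonds have made, the charge on C9 and the charge on N1, all at the transition state. How evenly do the two forming bonds share the change in each path? The calculation finds a synchronicity of 0.93 at the transition state of the substituted carbon at carbon path and a synchronicity of 0.88 at the transition state of the substituted carbon at nitrogen path. The two carbons of the former triple bond come next: they carry a charge of -0.08 e on C7 at the transition state of the substituted carbon at carbon path and a charge of -0.23 e on C2. In the rival path, the same atoms carry a charge of -0.08 e on C7 at the transition state of the substituted carbon at nitrogen path and a charge of -0.23 e on C2.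

Each path ends in its own ring, and the two rings can be compared as products. The reaction energy in electronic energy between the separate, relaxed molecules of the two sides at ωB97M-V/def2-TZVP//B3LYP-D3(BJ)/def2-SVP in the gas phase on the substituted carbon at nitrogen path, -54.6 kcal/mol, is higher than that on the substituted carbon at carbon path, -56.9 kcal/mol. One further pair of barriers remains, taken from the method used for the geometries. The barrier in electronic energy above the separated molecules at B3LYP-D3(BJ)/def2-SVP in the gas phase on the substituted carbon at nitrogen path, 11.0 kcal/mol, and that on the substituted carbon at carbon path, 10.2 kcal/mol, are about the same.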